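Question: what does the reaction `CO[C:4]1=[C:2](c2ccncc2)[CH2:6][N:7]=[N:8][CH2:9]1>>CO[C:4]([C:2](c1ccncc1)=[CH2:6])=[CH2:9].[N:7]#[N:8]` do to the bonds between its labelled atoms, and what barrier does it have?

A methoxy group sits on C4 of the reactant `CO[C:4]1=[C:2](c2ccncc2)[CH2:6][N:7]=[N:8][CH2:9]1`, and a pyridine ring sits on C2, joined through the carbon opposite the pyridine nitrogen. C2 and C4 share the carbon-carbon double bond of the ring and carry no hydrogen. Next to C2 stands C6, and next to C4 stands C9: both are methylene carbons, each with two hydrogens and one bond to a ring nitrogen. Read around the ring, the six atoms run C4, C2, C6, N7, N8, C9, and N7 and N8 share the second double bond of the ring.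

As drawn, from left to right, this step is a retro-Diels-Alder loss of dinitrogen from a 3,6-dihydropyridazine to a diene.

Two bonds break: C6-N7 and C9-N8. These are the two bonds that tie the nitrogen pair to the carbon chain, and with both broken the ring is open. N8-N7 rises to a triple bond, and the pair departs as dinitrogen `N#N`. The six ring atoms thus end up in two molecules, four carbons in one and two nitrogens in the other. C2-C4, the double bond of the ring, drops to a single bond. The diene `[CH2:9]=[C:4](OC)[C:2](=[CH2:6])c1ccncc1` has two new double bonds: C6-C2 rises to a double bond, and C4-C9 rises to a double bond. C6 and C9 are now methylene ends, C2 bears the pyridine ring, and C4 bears the methoxy group. No bond inside either group changes, and every hydrogen stays on its carbon.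

B3LYP-D3(BJ)/def2-SVP for energies, geometries and harmonic frequencies alike, an ideal gas at 298.15 K and 1 atm; in this class one molecule passes through the saddle point, and barriers count from the reactant at its lowest located minimum. From electronic to Gibbs free energy a barrier adds three changes: zero-point energy, thermal enthalpy, and entropy times minus the temperature. The barrier goes from 10.0 kcal/mol in electronic energy to 8.5 kcal/mol in free energy: by -1.5 kcal/mol. Four in five of 337 counted reactions of the class show a correction from -2.3 kcal/mol to -1.3 kcal/mol, median -1.9 kcal/mol; here it lies inside that range. Taking 1.9 kcal/mol off the electronic barrier of each of these reactions gave the one in free energy to within 0.6 kcal/mol in at least four cases in five: the margin to keep. What the median correction gives here, 8.1 kcal/mol, misses the computed 8.5 kcal/mol by 0.4 kcal/mol: inside the margin.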